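What barrier does the step `CO[B:2](OC)[CH2:5][C:7](c1ccc(Br)cc1)=[O:3]>>CO[B:2](OC)[O:3][C:7](c1ccc(Br)cc1)=[CH2:5]` have at each of three levels of theory, and how far apart do those numbers lie?

B2-O3 has to form and B2-C5 has to break. C5-C7 rises to a double bond and C7-O3 drops to a single bond. In the reactant, B2 carries two methoxy groups and is bonded to C5, the methylene carbon next to the carbonyl carbon C7, and C7 also bears the bromophenyl group. In the product, B2 is bonded to three oxygen atoms, one of them O3, and C5 has become a terminal methylene end. The step drawn here, read from left to right, is a 1,3-shift of boron from carbon to oxygen in an alpha-boryl ketone.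

The saddle point and the minima on both sides were optimised at B3LYP-D3(BJ)/def2-SVP in the gas phase. Two single points on those geometries stand beside it: the first at PBE0-D3(BJ)/def2-TZVP, the second at ωB97M-V/def2-TZVP. Three questions are open. How high is the barrier at each level? Where does the product minimum stand against the reactant minimum at each level? In which direction, and by how much, does each single-point barrier differ from the barrier at the level of the optimisation?

Unless something else is named, an energy here is an electronic energy at B3LYP-D3(BJ)/def2-SVP in the gas phase, and a barrier is counted from the minimum at the reactant end of the path. Reaching the saddle point from the reactant costs a barrier of 28.8 kcal/mol in electronic energy above the minimum at the reactant end of the path at B3LYP-D3(BJ)/def2-SVP in the gas phase. The first single point gives a barrier of 26.3 kcal/mol in electronic energy above the minimum at the reactant end of the path at PBE0-D3(BJ)/def2-TZVP//B3LYP-D3(BJ)/def2-SVP in the gas phase. The second single point yields a barrier of 26.7 kcal/mol in electronic energy above the minimum at the reactant end of the path at ωB97M-V/def2-TZVP//B3LYP-D3(BJ)/def2-SVP in the gas phase.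

Now the product end, where O3 holds the boron. For the whole step the calculation finds a reaction energy of -9.3 kcal/mol in electronic energy between the minima at the two ends of the path at B3LYP-D3(BJ)/def2-SVP in the gas phase. The first single point gives a reaction energy of -8.2 kcal/mol in electronic energy between the minima at the two ends of the path at PBE0-D3(BJ)/def2-TZVP//B3LYP-D3(BJ)/def2-SVP in the gas phase. The second single point yields a reaction energy of -9.5 kcal/mol in electronic energy between the minima at the two ends of the path at ωB97M-V/def2-TZVP//B3LYP-D3(BJ)/def2-SVP in the gas phase.

The third question concerns the barrier alone, taken in the same order. Going from B3LYP-D3(BJ)/def2-SVP to PBE0-D3(BJ)/def2-TZVP//B3LYP-D3(BJ)/def2-SVP, in electronic energy in the gas phase, lowers the barrier, counted from the minimum at the reactant end of the path, by 2.5 kcal/mol. Last, going from B3LYP-D3(BJ)/def2-SVP to ωB97M-V/def2-TZVP//B3LYP-D3(BJ)/def2-SVP, in electronic energy in the gas phase, lowers the barrier, counted from the minimum at the reactant end of the path, by 2.1 kcal/mol.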